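`C[C:9]([CH3:7])=[C:5](C)[C:4](C(F)(F)F)=[O:6]`

On the left, the carbonyl carbon C4 bears a trifluoromethyl group and is double-bonded to O6. Its neighbour C5 carries a methyl group and a double bond to C9, and C9 carries two methyl groups, one of which is C7 with its hydrogen H7. The step is drawn as `C[C:9]([CH3:7])=[C:5](C)[C:4](C(F)(F)F)=[O:6]>>C[C:9](=[CH2:7])/[C:5](C)=[C:4](/C(F)(F)F)[OH:6]`. The step drawn here, read from left to right, is a [1,5] sigmatropic shift of hydrogen from a methyl group, cis to the carbonyl group, to the oxygen of an enone or enal, giving a dienol.

Which bonds change? H7-C7 breaks and H7-O6 forms. C7-C9 rises to a double bond and C9-C5 drops to a single bond; C5-C4 rises to a double bond and C4-O6 drops to a single bond.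

How hard should this shift be? The forecaster reasoned that the oxygen should be a reasonably good acceptor for the hydrogen, but mistook the methyl carbon C7, which is in fact allylic, for an unactivated one, and so expected C7 to be a poor donor. It also expected the twist of the heavily substituted reactant to ease the approach to the cyclic geometry somewhat.

Where should the dienol lie against the ketone? The forecaster expected a ketone to lie below its enol tautomer, with a narrowed gap in this case. It reasoned that the trifluoromethyl group should destabilise the ketone and should sit comfortably on an enol carbon. It also reasoned that the product should gain an extended conjugated diene. The reactant enone was thought to be poorly conjugated. The forecaster concluded that the dienol should lie uphill of the ketone by a narrow margin.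

Now the barrier itself. For the numbers that follow, unless something else is named, an energy here is an electronic energy at ωB97M-V/def2-TZVP on geometries from B3LYP-D3(BJ)/def2-SVP in the gas phase and a barrier is counted from the reactant at its lowest located minimum. The calculation gives a barrier that comes to 29.2 kcal/mol above the reactant at its lowest located minimum, in electronic energy at ωB97M-V/def2-TZVP//B3LYP-D3(BJ)/def2-SVP in the gas phase. The blind forecast of 37.0 kcal/mol for the barrier in electronic energy above the reactant at its lowest located minimum at ωB97M-V/def2-TZVP//B3LYP-D3(BJ)/def2-SVP in the gas phase came out 7.8 kcal/mol too high.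

What becomes of that number as the kind of energy changes? The first correction yields a barrier that comes to 26.4 kcal/mol above the reactant at its lowest located minimum, in electronic energy with zero-point energy at ωB97M-V/def2-TZVP//B3LYP-D3(BJ)/def2-SVP in the gas phase. Next comes a barrier that comes to 25.6 kcal/mol above the reactant at its lowest located minimum, in enthalpy at ωB97M-V/def2-TZVP//B3LYP-D3(BJ)/def2-SVP in the gas phase. The thermal terms and entropy terms then bring a barrier that comes to 28.1 kcal/mol above the reactant at its lowest located minimum, in free energy (harmonic, 1 atm) at ωB97M-V/def2-TZVP//B3LYP-D3(BJ)/def2-SVP in the gas phase. The treatment of the low modes brings a barrier that comes to 27.4 kcal/mol above the reactant at its lowest located minimum, in free energy (low modes after Grimme, 1 atm) at ωB97M-V/def2-TZVP//B3LYP-D3(BJ)/def2-SVP in the gas phase. The standard state of a free energy for a dissolved species is the reference concentration at which that species is counted, as a gas has its reference pressure. On that footing the two free energies appear as a barrier that comes to 28.1 kcal/mol above the reactant at its lowest located minimum, in free energy (harmonic, 1 M) at ωB97M-V/def2-TZVP//B3LYP-D3(BJ)/def2-SVP in the gas phase and a barrier that comes to 27.4 kcal/mol above the reactant at its lowest located minimum, in free energy (low modes after Grimme, 1 M) at ωB97M-V/def2-TZVP//B3LYP-D3(BJ)/def2-SVP in the gas phase.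

And the level of theory? The barrier in electronic energy above the reactant at its lowest located minimum in the gas phase, always with the saddle point and the minima on both sides as optimised at B3LYP-D3(BJ)/def2-SVP, comes to 26.1 kcal/mol at B3LYP-D3(BJ)/def2-SVP, 27.4 kcal/mol at B3LYP-D3(BJ)/def2-TZVP, 28.7 kcal/mol at M06-2X/def2-TZVP, 29.3 kcal/mol at ωB97X-D/6-311+G(d,p) and 29.2 kcal/mol at ωB97M-V/def2-TZVP. Against the geometry's own level, the shifts come one by one. With B3LYP-D3(BJ)/def2-SVP as the reference, B3LYP-D3(BJ)/def2-TZVP//B3LYP-D3(BJ)/def2-SVP gives a barrier, counted from the reactant at its lowest located minimum, that is 1.3 kcal/mol higher, in electronic energy in the gas phase. Then with B3LYP-D3(BJ)/def2-SVP as the reference, M06-2X/def2-TZVP//B3LYP-D3(BJ)/def2-SVP gives a barrier, counted from the reactant at its lowest located minimum, that is 2.6 kcal/mol higher, in electronic energy in the gas phase. And with B3LYP-D3(BJ)/def2-SVP as the reference, ωB97X-D/6-311+G(d,p)//B3LYP-D3(BJ)/def2-SVP gives a barrier, counted from the reactant at its lowest located minimum, that is 3.2 kcal/mol higher, in electronic energy in the gas phase.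

The step ends at the dienol. The path closes with an 8.1 kcal/mol reaction energy between the minima at the two ends of the path, in electronic energy at ωB97M-V/def2-TZVP//B3LYP-D3(BJ)/def2-SVP in the gas phase. The two species show an 8.1 kcal/mol reaction energy between the reactant and the product, each at its lowest located minimum, in electronic energy at ωB97M-V/def2-TZVP//B3LYP-D3(BJ)/def2-SVP in the gas phase. The geometry's own level gives a 9.7 kcal/mol reaction energy between the minima at the two ends of the path, in electronic energy at B3LYP-D3(BJ)/def2-SVP in the gas phase. The blind forecast of 6.0 kcal/mol for the reaction energy in electronic energy between the reactant and the product, each at its lowest located minimum at ωB97M-V/def2-TZVP//B3LYP-D3(BJ)/def2-SVP in the gas phase came out 2.1 kcal/mol too low.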